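Which bonds does `OC[C:7]([S:1][CH2:5][CH:9]=[CH2:4])=[CH2:8]>>OC[C:7](=[S:1])[CH2:8][CH2:4][CH:9]=[CH2:5]` have to make and break?

C8-C4 has to be made, and S1-C5 has to be broken. As drawn, from left to right, this step is a Claisen-type [3,3]-sigmatropic rearrangement of an allyl vinyl or allyl aryl ether, sulfide or amine. On the left stands an open-chain sulfide, with two carbon groups on S1. One is an allyl chain: the methylene carbon C5 is bonded to S1 and to C9, and C9 is joined by a double bond to the methylene end C4. The other is a vinyl unit: C7 is bonded to S1 and joined by a double bond to the methylene end C8. C7 also carries a hydroxymethyl group. On the right stands an open-chain thioketone: C7-S1 rises to a double bond, and C8-C7 drops to a single bond. C8 and C4 are now two linked methylene carbons. C9-C4 drops to a single bond, and C5-C9 rises to a double bond, with C5 as the methylene end of a terminal alkene.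

Each reaction energy is taken between the reactant and the product, each at its lowest located minimum; the energies are electronic, in the gas phase; the geometries come from B3LYP-D3(BJ)/def2-SVP and stay the same at both levels. This step's reaction energy reads -7.0 kcal/mol at M06-2X/def2-TZVP and -7.7 kcal/mol at ωB97M-V/def2-TZVP: a shift of -0.7 kcal/mol. Within the class, over 2,197 counted steps, the shift has a median of -2.6 kcal/mol, eight of ten from -3.4 kcal/mol to -1.4 kcal/mol; this step is among those counted and lies over that span. Given a further step of the class, the class's rule gives that step's reaction energy at ωB97M-V/def2-TZVP as the one at M06-2X/def2-TZVP less 2.6 kcal/mol, with a margin of 1.2 kcal/mol, that span's farthest reach from its median; it is the shift's spread that the margin measures: how near either level comes to the true value is another matter. On this step: -7.0 kcal/mol less 2.6 kcal/mol gives -9.6 kcal/mol, against -7.7 kcal/mol at ωB97M-V/def2-TZVP; the two values lie 1.9 kcal/mol apart, outside the margin.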